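What does the barrier of this step come to, and what should I allow for on the next step of its kind?

Let's start with the drawing and with what sits on the reacting atoms: `F/[CH:8]=[CH:3]/[CH:7]=[CH2:4].N#C/[CH:5]=[CH:1]/C#N>>N#C[C@@H:5]1[CH2:4][CH:7]=[CH:3][C@@H:8](F)[C@H:1]1C#N`. The step drawn here, read from left to right, is a Diels-Alder reaction.

The molecule on the left of the plus sign is a chain of four carbons, C8, C3, C7 and C4, drawn with two carbon-carbon double bonds. One end of that chain, C8, carries a fluorine atom and a hydrogen. The other end, C4, is a methylene end with two hydrogens. The inner carbons, C3 and C7, each carry one hydrogen and are joined by a single bond. As drawn, the fluorine and C7 lie trans across the C3-C8 double bond.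

The second molecule is a two-carbon alkene, C5 and C1. Each of those carbons carries one cyano group and one hydrogen, and the two cyano groups are drawn trans to each other. So both reacting carbons of this molecule bear a cyano group, while on the diene only C8 bears a group other than hydrogen.

Now the changes. Two bonds form, both between the molecules: C4-C5 joins the methylene end to one alkene carbon, and C8-C1 joins the fluorine-bearing carbon to the other. C5-C1 drops to a single bond. C4-C7 and C3-C8 each drop to a single bond, and C7-C3 rises to a double bond. At the saddle point the reacting atoms form a ring of six atoms.

The product has a new ring of six carbons, with its one carbon-carbon double bond at C7-C3. In it, C8 bears the fluorine, C1 and C5 each bear a cyano group, and C4 is a ring methylene.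

Counted from the separated molecules: electronic energies, gas phase, geometries from B3LYP-D3(BJ)/def2-SVP throughout. The barrier of this step: 15.6 kcal/mol at M06-2X/def2-TZVP; 16.7 kcal/mol at ωB97M-V/def2-TZVP; the move, +1.1 kcal/mol. The class's own record, 3,831 steps computed alike: a median move of +0.7 kcal/mol, eight of ten from -0.2 kcal/mol to +1.2 kcal/mol: this step lies inside that span. Add the class's median to a barrier at M06-2X/def2-TZVP: in eight of ten or more of these steps the sum lay within 0.9 kcal/mol of the barrier at ωB97M-V/def2-TZVP; on a next step of the class allow for as much. Tried on this step: 16.3 kcal/mol expected, 16.7 kcal/mol found at ωB97M-V/def2-TZVP: off by 0.4 kcal/mol, inside the allowance.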